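Notes to self on what "the barrier" means for one step. As drawn: `FC(F)[C:2](/[CH:7]=[CH:3]/CCC[CH:9]=[CH2:6])=[CH2:8]>>FC(F)[C:2]1=[CH:7][C@H:3]2CCC[C@@H:9]2[CH2:6][CH2:8]1`. C2 carries the difluoromethyl group and sits between C7 and C8, a methylene end. C3 carries a three-carbon tether that runs to C9, and C9 is doubly bonded to C6, the other methylene end. As drawn, from left to right, this step is an intramolecular Diels-Alder reaction. Two bonds form, C3-C9 and C8-C6. C2-C7 rises to a double bond, while C3-C7, C2-C8 and C9-C6 each drop to a single bond. The product as drawn has a five-membered ring fused to a six-membered ring. The saddle point here has a trans ring fusion.

From the structures alone, what should the numbers look like? The forecaster reasoned that neither partner was strongly polarised. It expected the barrier of an essentially neutral thermal cycloaddition. The forecaster thought that the short tether would pinch the transition state. A trans fusion should demand more twisting of the tether than the cis alternative, and that should push this transition state up. The forecaster pictured the driving force as two pi bonds traded for two sigma bonds. It expected the trans ring junction and some lost conjugation in the diene to reduce that gain.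

So, how high is the barrier? Here the level is ωB97M-V/def2-TZVP//B3LYP-D3(BJ)/def2-SVP in the gas phase, energies are told in electronic energy and a barrier is measured from the reactant at its lowest located minimum, save where something else is named. The calculation gives a 26.5 kcal/mol barrier in electronic energy above the reactant at its lowest located minimum at ωB97M-V/def2-TZVP//B3LYP-D3(BJ)/def2-SVP in the gas phase. The blind forecast of 28.0 kcal/mol for the barrier in electronic energy above the reactant at its lowest located minimum at ωB97M-V/def2-TZVP//B3LYP-D3(BJ)/def2-SVP in the gas phase proved 1.5 kcal/mol too high, which counts as a hit.

Next, the starting point of the count. The path also has a starting point of its own, and from there the climb comes to a 22.8 kcal/mol barrier in electronic energy above the minimum at the reactant end of the path at ωB97M-V/def2-TZVP//B3LYP-D3(BJ)/def2-SVP in the gas phase.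

Now the level of theory: on the geometries optimised at B3LYP-D3(BJ)/def2-SVP, the saddle point's and those of the minima on both sides, the barrier in electronic energy above the reactant at its lowest located minimum in the gas phase comes to 21.7 kcal/mol at B3LYP-D3(BJ)/def2-SVP, 24.1 kcal/mol at M06-2X/6-31G(d), 27.5 kcal/mol at ωB97X-D/def2-TZVP and 26.5 kcal/mol at ωB97M-V/def2-TZVP. Then the two shifts, one at a time. With B3LYP-D3(BJ)/def2-SVP as the reference, M06-2X/6-31G(d)//B3LYP-D3(BJ)/def2-SVP gives a barrier, counted from the reactant at its lowest located minimum, that is 2.4 kcal/mol higher, in electronic energy in the gas phase. With B3LYP-D3(BJ)/def2-SVP as the reference, ωB97X-D/def2-TZVP//B3LYP-D3(BJ)/def2-SVP gives a barrier, counted from the reactant at its lowest located minimum, that is 5.8 kcal/mol higher, in electronic energy in the gas phase.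

Solvent comes last. The barrier, counted from the reactant at its lowest located minimum, moves by 0.3 kcal/mol on the way from the gas phase into a conductor-like polarizable continuum model of acetonitrile, at B3LYP-D3(BJ)/def2-SVP, in electronic energy: the two values count as about the same. The barrier, counted from the reactant at its lowest located minimum, moves by 0.3 kcal/mol on the way from the gas phase into the SMD (solvation model based on density) continuum model of acetonitrile, at B3LYP-D3(BJ)/def2-SVP, in electronic energy: the two values count as about the same. The barrier, counted from the reactant at its lowest located minimum, moves by 0.2 kcal/mol on the way from the gas phase into a conductor-like polarizable continuum model of toluene, at B3LYP-D3(BJ)/def2-SVP, in electronic energy: the two values count as about the same. The barrier, counted from the reactant at its lowest located minimum, moves by 0.3 kcal/mol on the way from the gas phase into the SMD (solvation model based on density) continuum model of toluene, at B3LYP-D3(BJ)/def2-SVP, in electronic energy: the two values count as about the same.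

Where does the step lead? The step has a -38.4 kcal/mol reaction energy in electronic energy between the reactant and the product, each at its lowest located minimum at ωB97M-V/def2-TZVP//B3LYP-D3(BJ)/def2-SVP in the gas phase. The path shows a -42.1 kcal/mol reaction energy in electronic energy between the minima at the two ends of the path at ωB97M-V/def2-TZVP//B3LYP-D3(BJ)/def2-SVP in the gas phase. The same path also carries a -38.8 kcal/mol reaction energy in electronic energy between the minima at the two ends of the path at B3LYP-D3(BJ)/def2-SVP in the gas phase. The blind forecast of -37.0 kcal/mol for the reaction energy in electronic energy between the reactant and the product, each at its lowest located minimum at ωB97M-V/def2-TZVP//B3LYP-D3(BJ)/def2-SVP in the gas phase proved 1.4 kcal/mol too high, which counts as a hit.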